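Exam question: what does the transition state of `C[Si](C)(C)C[CH2:9][C:7][N:1](C)C>>C[Si](C)(C)C/[CH:9]=[CH:7]/[N:1](C)C` look like, and how high is the climb to it?

C7 carries the dimethylamino group through N1, is bonded to C9, and bears no hydrogen. C9 carries H9, a second hydrogen and the trimethylsilylmethyl group, whose silicon stands one methylene away from C9. The step drawn here, read from left to right, is a 1,2-shift of hydrogen in a singlet carbene. From the two drawings, H9-C9 breaks, H9-C7 forms, and C9-C7 rises to a double bond. N1 stays on C7 and the silicon group stays on C9 throughout.

The answer starts with the geometry of the moving hydrogen: how long are its two bonds at the transition state? At the start H9 sits on C9, with an H9-C9 distance of 1.11 Å at the reactant end of the path, and the step ends with an H9-C7 distance of 1.09 Å at the product end of the path. Between these two ends, the saddle point has 1.28 Å for H9-C7 and 1.38 Å for H9-C9 at the transition state. It is a true saddle point, with a single imaginary frequency of 1433i cm-1. Which of the two bonds carries more of that motion? H9-C9 makes up 72% of the stretching of the two forming and breaking bonds in the imaginary mode.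

The next question concerns bond orders, and charges are IAO charges and bond orders are Wiberg bond orders in the IAO basis, at B3LYP-D3(BJ)/def2-SVP. How far has each bond to H9 come? H9-C7 has covered 53% of the way to its product bond order at the transition state, and H9-C9 has covered 56% of the way to its product bond order. At the transition state, H9-C9 and H9-C7 are about equally far along. Around the moving hydrogen, the skeleton has a C9-C7 bond order of 1.42 at the transition state and an N1-C7 bond order of 1.30. Where between reactant and product does this structure lie? The transition state is central, and the path has a single stage.

Which carbon gains electrons as the hydrogen moves across? The calculation sets C7 with a charge of -0.20 e at the reactant end of the path beside C7 with a charge of -0.25 e at the transition state. For the carbon that gives up the hydrogen, it sets C9 with a charge of -0.24 e at the reactant end of the path beside C9 with a charge of -0.15 e at the transition state.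

What remains is the energy. Barriers are counted from the reactant at its lowest located minimum; unless something else is named they are given in electronic energy, in the gas phase, at M06-2X/def2-TZVP//B3LYP-D3(BJ)/def2-SVP. The calculation gives a barrier of 29.7 kcal/mol in electronic energy above the reactant at its lowest located minimum at M06-2X/def2-TZVP//B3LYP-D3(BJ)/def2-SVP in the gas phase. The step ends with a reaction energy in electronic energy between the separate, relaxed molecules of the two sides at M06-2X/def2-TZVP//B3LYP-D3(BJ)/def2-SVP in the gas phase that comes to -33.7 kcal/mol.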